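Student: When somebody quotes "the barrier" for this rearrangement, which number do they mean?

Tutor: Look at the bonds before any number. In `N#CO[C@H:4]([CH:10]=[CH2:2])[O:11][c:9]1[cH:13][cH:6][cH:3][cH:5][cH:7]1` the bond C13-C2 forms, between a ring carbon next to C9 and the terminal methylene carbon of the vinyl group. In the same step the bond O11-C4 breaks, which frees the oxygen from the carbon that carries the cyanate group. C9-O11 rises to a double bond and becomes a carbonyl group. C4-C10 rises to a double bond, and C10-C2 drops to a single bond. What comes out is `N#CO/[CH:4]=[CH:10]\[CH2:2][C@H:13]1[C:9](=[O:11])[CH:7]=[CH:5][CH:3]=[CH:6]1`, a cyclohexadienone in which C13 has four single bonds. The transition state has the chair shape.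

That leaves open questions. How high is the saddle point? How does the answer depend on the kind of energy that is quoted, and on the place from which the climb is counted?

A convention comes before the energies: what follows is electronic energy at ωB97M-V/def2-TZVP on geometries from B3LYP-D3(BJ)/def2-SVP in the gas phase wherever nothing else is named, with each barrier counted from the reactant at its lowest located minimum. In that convention the calculation finds a 43.6 kcal/mol barrier in electronic energy above the reactant at its lowest located minimum at ωB97M-V/def2-TZVP//B3LYP-D3(BJ)/def2-SVP in the gas phase.

Now walk through the kinds of energy, one at a time. With the vibrational ground level included, the same saddle point has a 42.6 kcal/mol barrier in electronic energy with zero-point energy above the reactant at its lowest located minimum at ωB97M-V/def2-TZVP//B3LYP-D3(BJ)/def2-SVP in the gas phase. For the thermal step, going from electronic energy to enthalpy at B3LYP-D3(BJ)/def2-SVP in the gas phase lowers the barrier, counted from the reactant at its lowest located minimum, by 1.5 kcal/mol. The free energy of activation is the difference in free energy between the transition state and the chosen starting point, and it is the quantity that enters a rate expression. For this step, going from electronic energy to free energy (harmonic, 1 atm) at B3LYP-D3(BJ)/def2-SVP in the gas phase moves the barrier, counted from the reactant at its lowest located minimum, by 0.8 kcal/mol, which counts as about the same. How are the softest vibrations handled? With the other treatment, going from electronic energy to free energy (low modes after Grimme, 1 atm) at B3LYP-D3(BJ)/def2-SVP in the gas phase moves the barrier, counted from the reactant at its lowest located minimum, by 0.1 kcal/mol, which counts as about the same.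

Next, the starting point of the count. The path that leads back from the saddle point ends in a minimum of its own. For that minimum the computed path has a 41.7 kcal/mol barrier in electronic energy above the minimum at the reactant end of the path at ωB97M-V/def2-TZVP//B3LYP-D3(BJ)/def2-SVP in the gas phase.

What remains is the standard state, and for it the computed value is a 44.4 kcal/mol barrier in free energy (harmonic, 1 M) above the reactant at its lowest located minimum at ωB97M-V/def2-TZVP//B3LYP-D3(BJ)/def2-SVP in the gas phase.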